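`C1COC([C@H:6]2[CH:4]=[CH:8][O:2]2)O1`

Which bonds have to be made and broken here? Take O2-C6, O2-C8, C4-C6 and C8-C4, and keep your eye on those four as you read the reaction: `C1COC([C@H:6]2[CH:4]=[CH:8][O:2]2)O1>>C1COC(/[CH:6]=[CH:4]/[CH:8]=[O:2])O1`. The step drawn here, read from left to right, is a four-electron ring opening of a 2H-oxete.

Now let us go through it slowly. What is the reactant? It holds two rings. The small ring has four members. The other ring, a dioxolane, has five members and is a cyclic acetal. Walk round the small ring with me: O2 is bonded to C6, C6 to C4, C4 to C8, and C8 to O2. The double bond of the reactant lies between C4 and C8. C6 is the saturated carbon of the small ring, and it is drawn as a stereocentre.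

And the product? The small ring is gone. You now have an open chain running C6, C4, C8, O2, attached to the same dioxolane. It is an unsaturated aldehyde: C8 is the carbonyl carbon and O2 the carbonyl oxygen. The double bond between C4 and C6 is drawn trans, and C6 is no longer a stereocentre.

What has to happen to each bond? O2-C6 breaks. O2-C8 rises to a double bond. C4-C6 rises to a double bond. C8-C4 drops to a single bond. Count them: one bond breaks and three change their order, and no bond forms between atoms that were apart. Both molecules are neutral, and they are isomers: no atom enters and none leaves.

What do the reacting atoms bear? C6 carries one hydrogen and the acetal carbon of the dioxolane, the ring carbon that stands between the two ring oxygens. Those two oxygens therefore sit one atom away from C6. C4 and C8 each carry one hydrogen and no other group. O2 has no substituent at all. Can you find a bond of the dioxolane among the four you were watching? You cannot: that ring is drawn the same on both sides of the arrow.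

How far a bond has come means the share that it has made of its change in Wiberg bond order between the path's two ends; energies are electronic, at B3LYP-D3(BJ)/def2-SVP, in the gas phase, counted from the minimum at the reactant end of the path. The step has a barrier of 24.9 kcal/mol and a reaction energy of -26.8 kcal/mol. The saddle point has O2-C6 at 1.99 Å (bond order 0.52). 46%: so far the breaking bond has come at the saddle point; over 209 steps of the class, computed alike, the median is 48%, and the middle eight tenths run from 45% to 57%: this step lies at the lower edge of that span, within a point of its end. Of these steps the half with a reaction energy of -27.6 kcal/mol or under has its saddle points at a median of 48%, the other half at 50%: 2 points apart, the more downhill half the less far along, but step by step the tie is weak (a correlation of +0.23 between reaction energy and progress; under +0.50): in this class the two halves do not part clearly; this step is of the less downhill half. Beside two other classes computed alike, from the most downhill on, each with its median reaction energy and the median of how far the bonds have come at its saddle points: a Curtius rearrangement, 165 steps: -47.7 kcal/mol, 35%; this step's class, 209 steps: -27.6 kcal/mol, 48%; a loss of carbon dioxide from a 1,3,4-oxathiazol-2-one to a nitrile sulfide, 44 steps: +8.6 kcal/mol, 62%. In this step's class the bonds have come within 9 points of the class's median in eight of ten or more of the steps: so much to allow for on a next step of the class. At the more reliable ωB97M-V/def2-TZVP the median reaction energy for the Curtius rearrangement would be about -56 kcal/mol in place of -47.7 kcal/mol. At ωB97M-V/def2-TZVP the median reaction energy for the loss of carbon dioxide from a 1,3,4-oxathiazol-2-one to a nitrile sulfide would be about +18 kcal/mol in place of +8.6 kcal/mol.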